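Let us put the step on the board and take it slowly: `[N-:7]=[N+:6]=[O:4].CCC[C:5]1=[CH:3]CCC1>>CCC[C@@:5]12CCC[C@@H:3]1[O:4][N:6]=[N:7]2`.

On seeing these structures, the forecaster thought that both new bonds would form in one transition state, to unequal extents. Before we follow that thought, let us name what we are looking at. The step drawn here, read from left to right, is a 1,3-dipolar cycloaddition of nitrous oxide to an alkene. Partner A is `[N-:7]=[N+:6]=[O:4]`, which bears O4, N6 and N7, and partner B is `CCC[C:5]1=[CH:3]CCC1`, which bears C3 and C5.

We read the drawing atom by atom. In partner B, C3 and C5 are the two ends of the double bond in a five-membered carbon ring. C5 carries the propyl chain, and C3 carries a hydrogen. In partner A, the chain runs from O4 through N6 to the terminal N7. On the right of the arrow, O4-C3 and N7-C5 are new bonds, and they close a second five-membered ring made of O4, N6, N7, C5 and C3. As drawn, C3-C5 drops to a single bond, and O4-N6 drops to a single bond as well.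

Now we can follow the forecaster's reasoning. The forecaster reasoned that the propyl group should make C5 better able to carry positive charge. It reasoned that C3 should attack the oxygen end of partner A, which it took for the electrophilic end, probably wrongly, since nucleophiles usually attack nitrous oxide at the terminal nitrogen. The forecaster expected O4-C3 to be the shorter of the two forming bonds at the transition state, and N7-C5 to be clearly the longer.

The barrier came next in its thinking. The forecaster judged partner A to be very stable and reluctant to bend. It argued that bending this partner toward the product shape would cost a great deal before any bonding was recovered. The forecaster thought that the substituents on the alkene should ease the barrier somewhat.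

That left the look of the transition state. The forecaster pictured bond formation as well advanced on the oxygen side and intermediate on the nitrogen side, with the double bond only partly broken. The forecaster concluded that the transition state would be central along the path.

Now we turn to the calculation, and we begin with the geometry, one new bond at a time. For the bond between oxygen and carbon, the calculation has an O4-C3 distance of 1.44 Å at the product end of the path and an O4-C3 distance of 2.12 Å at the transition state. The forecast of 2.02 Å for O4-C3 turned out 0.10 Å too short, which counts as a hit.

We move across the ring to the nitrogen side, where the optimised structures have an N7-C5 distance of 1.49 Å at the product end of the path and an N7-C5 distance of 2.04 Å at the transition state. The forecast of 2.30 Å for N7-C5 turned out 0.26 Å too long. The guess that O4-C3 would be the shorter of the two forming bonds does not hold.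

Distances tell us where the atoms are, and we also want to know how much bonding has been shared out. By bond order is meant the Wiberg bond order in the IAO basis, by charge the IAO charge, at B3LYP-D3(BJ)/def2-SVP. Between the partners, the bond order of N7-C5 at the transition state, 0.40, is larger than that of O4-C3, 0.31. Inside the partners we find an O4-N6 bond order of 1.38 at the transition state, a C3-C5 bond order of 1.43 and an N7-N6 bond order of 2.09.

How far have the new bonds come on the way to the closed ring? O4-C3 has covered 34% of the way to its product bond order, and N7-C5 has covered 42% of the way to its product bond order. The guess that bond formation would be further advanced on the oxygen side does not hold. The two forming bonds have made 38% of their change in bond order on average. On the look of the transition state, the blind forecast that the transition state would be central does not hold: this is an early transition state.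

What about the electrons moving between the two molecules? Partner A has taken up 0.20 e of charge at the transition state, and partner B has given up 0.20 e of charge at the transition state. Let us write the frontier orbitals beside the arrow, and we put down the HOMO of partner B at -6.3 eV at B3LYP-D3(BJ)/def2-SVP and the LUMO of partner A at -0.5 eV at B3LYP-D3(BJ)/def2-SVP. The gap from the HOMO of partner B to the LUMO of partner A at B3LYP-D3(BJ)/def2-SVP, 5.8 eV, is smaller than the gap from the HOMO of partner A to the LUMO of partner B at B3LYP-D3(BJ)/def2-SVP, 10.0 eV.

Now for the energies, which we have kept for the end of the board. The level is M06-2X/def2-TZVP//B3LYP-D3(BJ)/def2-SVP in the gas phase, the energies are given in electronic energy and a barrier is counted from the separated molecules, unless something else is named. Across the whole arrow, the step comes to a -14.8 kcal/mol reaction energy at M06-2X/def2-TZVP//B3LYP-D3(BJ)/def2-SVP in the gas phase, in electronic energy, between the separate, relaxed molecules of the two sides.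

To reach the saddle point, each partner has to change shape, and that has its price. The electronic distortion energy of partner B at B3LYP-D3(BJ)/def2-SVP in the gas phase, 9.4 kcal/mol, is smaller than that of partner A, 34.5 kcal/mol. Once bent, the two partners meet with an electronic interaction energy of -22.1 kcal/mol between the two distorted partners at the transition state at B3LYP-D3(BJ)/def2-SVP in the gas phase.

A first value for the climb is a barrier of 21.7 kcal/mol at B3LYP-D3(BJ)/def2-SVP in the gas phase, in electronic energy, above the separated molecules. The climb we have been heading for all along is a barrier of 30.3 kcal/mol at M06-2X/def2-TZVP//B3LYP-D3(BJ)/def2-SVP in the gas phase, in electronic energy, above the separated molecules. The blind forecast of 26.0 kcal/mol for the barrier in electronic energy above the separated molecules at M06-2X/def2-TZVP//B3LYP-D3(BJ)/def2-SVP in the gas phase turned out 4.3 kcal/mol too low.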